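Which way round does `CCCC#[N+][S-]` add to `C=Cc1cccs1`?

The place to begin is the fork. The same two molecules start both paths, `CCC[C:2]#[N+:8][S-:7]` and `c1csc([CH:9]=[CH2:6])c1`. The one has C2, bonded to the propyl chain and triple-bonded to N8, with S7 standing on N8. The other has C9, which carries the thiophene ring, and C6, the methylene end of the alkene. Both paths close a ring across these atoms, and they differ in which alkene carbon goes to which end.

The substituted carbon at sulfur path, `CCC[C:2]#[N+:8][S-:7].c1csc([CH:9]=[CH2:6])c1>>CCC[C:2]1=[N:8][S:7][C@H:9](c2cccs2)[CH2:6]1`, forms C2-C6 and S7-C9. The substituted carbon at carbon path, `CCC[C:2]#[N+:8][S-:7].c1csc([CH:9]=[CH2:6])c1>>CCC[C:2]1=[N:8][S:7][CH2:6][C@@H:9]1c1cccs1`, forms C2-C9 and S7-C6. On each path C6-C9 drops to a single bond, and C2-N8 ends as a double bond. Each product is a five-membered ring with sulfur bonded to nitrogen. The thiophene ring ends on the carbon bonded to sulfur in one product and on the carbon bonded to C2 in the other.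

Three questions are open. How far has each new bond come at its transition state? How high does each barrier stand? And what sets the two transition states apart in charge?

A word on terms comes in here: charges are IAO charges and bond orders are Wiberg bond orders in the IAO basis, at B3LYP-D3(BJ)/def2-SVP. Take the path that joins the substituted carbon to sulfur. C2-C6 stands at 31% of its change in bond order at the transition state of the substituted carbon at sulfur path, and S7-C9 stands at 20% of its change in bond order. Turn to the other path, where C2-C9 stands at 29% of its change in bond order at the transition state of the substituted carbon at carbon path, and S7-C6 stands at 35% of its change in bond order. As for the place on the path, the transition state is early in both paths.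

Now the energies, and their convention: unless something else is named, an energy here is an electronic energy at ωB97M-V/def2-TZVP on geometries from B3LYP-D3(BJ)/def2-SVP in the gas phase, and a barrier is counted from the separated molecules. Start from the two products. The reaction energy in electronic energy between the separate, relaxed molecules of the two sides at ωB97M-V/def2-TZVP//B3LYP-D3(BJ)/def2-SVP in the gas phase on the substituted carbon at sulfur path, -48.1 kcal/mol, and that on the substituted carbon at carbon path, -48.4 kcal/mol, are about the same.

How high does each transition state stand above the common zero? Going from the substituted carbon at sulfur path to the substituted carbon at carbon path lowers the barrier in electronic energy above the separated molecules at ωB97M-V/def2-TZVP//B3LYP-D3(BJ)/def2-SVP in the gas phase by 1.9 kcal/mol, from 7.9 kcal/mol to 6.0 kcal/mol. Set side by side, the substituted carbon at carbon path is favoured over the substituted carbon at sulfur path, of the paths computed. The levels tried divide on this verdict, and the one stated here is that of ωB97M-V/def2-TZVP. For the same structures, the barrier in electronic energy above the separated molecules at B3LYP-D3(BJ)/def2-SVP in the gas phase on the substituted carbon at sulfur path, 1.3 kcal/mol, and that on the substituted carbon at carbon path, 1.5 kcal/mol, are about the same.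

Now the charges. Start with C2, the carbon that takes a new bond on both paths. In the calculation, the charge on C2 at the transition state of the substituted carbon at sulfur path, 0.11 e, and that at the transition state of the substituted carbon at carbon path, 0.13 e, are about the same. The alkene carbons carry charge as well, with C6 with a charge of -0.31 e at the transition state of the substituted carbon at sulfur path and C9 with a charge of -0.12 e. Beside them stand C9 with a charge of -0.18 e at the transition state of the substituted carbon at carbon path and C6 with a charge of -0.28 e. S7 is the other atom of the starting molecule that takes a new bond on both paths. The charge on S7 at the transition state of the substituted carbon at sulfur path, -0.03 e, is more negative than that at the transition state of the substituted carbon at carbon path, 0.04 e.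

Does the charge on S7 go along with the barrier in this pair?

In this pair the lower barrier in electronic energy above the separated molecules at ωB97M-V/def2-TZVP//B3LYP-D3(BJ)/def2-SVP in the gas phase goes with the more positive charge on S7 at the transition state.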